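In `C/[CH:7]=[CH:3]/[CH:9]=[CH2:6].C[C:1]1=[CH:4]CCC1=O>>C[C@@H:7]1[CH:3]=[CH:9][CH2:6][C@@H:4]2CCC(=O)[C@:1]12C`, a methyl group sits on C7, one end of the diene, and a second methyl group sits on C1 of the cyclic ketone. C1 is bonded directly to the ketone carbon. C4, the other carbon of the double bond in that ring, bears one hydrogen and is joined to a ring methylene group. C6, the far end of the diene, is a methylene end.

As drawn, from left to right, this step is a Diels-Alder reaction.

Two bonds form, C6-C4 and C7-C1. C9-C3 rises to a double bond, while C6-C9, C3-C7 and C4-C1 each drop to a single bond. The product holds a six-membered ring fused to the five-membered ketone ring. At the transition state the reacting atoms form a ring of six atoms. That transition state is endo: the rest of the dienophile's ring, the ring that holds C4 and C1, points towards the diene's two inner carbons, C9 and C3.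

From the structures the forecaster reasoned that the ketone would pull electron density from the dienophile and lower the barrier relative to a plain alkene. The methyl group on C7 should push density toward the diene. The forecaster argued that the two methyl groups meeting in the forming bond would raise the barrier. Turning two pi bonds into two sigma bonds should be strongly downhill, but the quaternary centre at C1 and the fused bicyclic framework should take some of that back.

Throughout, unless something else is named, barriers are counted from the separated molecules and given in electronic energy, in the gas phase, at ωB97M-V/def2-TZVP//B3LYP-D3(BJ)/def2-SVP. The calculation finds a barrier of 19.6 kcal/mol at ωB97M-V/def2-TZVP//B3LYP-D3(BJ)/def2-SVP in the gas phase, in electronic energy, above the separated molecules. The blind forecast of 22.0 kcal/mol for the barrier in electronic energy above the separated molecules at ωB97M-V/def2-TZVP//B3LYP-D3(BJ)/def2-SVP in the gas phase lies 2.4 kcal/mol over the calculated value.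

The same saddle point carries other numbers once the kind of energy changes. Zero-point energy is the vibrational energy that a molecule retains even at absolute zero. Including it gives a barrier of 21.8 kcal/mol at ωB97M-V/def2-TZVP//B3LYP-D3(BJ)/def2-SVP in the gas phase, in electronic energy with zero-point energy, above the separated molecules. The next kind of energy, enthalpy, comes to a barrier of 20.7 kcal/mol at ωB97M-V/def2-TZVP//B3LYP-D3(BJ)/def2-SVP in the gas phase, in enthalpy, above the separated molecules. Free energy then brings a barrier of 36.0 kcal/mol at ωB97M-V/def2-TZVP//B3LYP-D3(BJ)/def2-SVP in the gas phase, in free energy (harmonic, 1 atm), above the separated molecules. A different treatment of the low modes yields a barrier of 36.1 kcal/mol at ωB97M-V/def2-TZVP//B3LYP-D3(BJ)/def2-SVP in the gas phase, in free energy (low modes after Grimme, 1 atm), above the separated molecules. The other standard state has a barrier of 34.1 kcal/mol at ωB97M-V/def2-TZVP//B3LYP-D3(BJ)/def2-SVP in the gas phase, in free energy (harmonic, 1 M), above the separated molecules. With both of these changes in place, the figure is a barrier of 34.2 kcal/mol at ωB97M-V/def2-TZVP//B3LYP-D3(BJ)/def2-SVP in the gas phase, in free energy (low modes after Grimme, 1 M), above the separated molecules.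

From where is the barrier counted? The two partners also form a complex, and that minimum is a starting point of its own. Counted from there, the saddle point stands at a barrier of 22.9 kcal/mol at ωB97M-V/def2-TZVP//B3LYP-D3(BJ)/def2-SVP in the gas phase, in electronic energy, above the complex of the two partners. The same zero in free energy has a barrier of 27.2 kcal/mol at ωB97M-V/def2-TZVP//B3LYP-D3(BJ)/def2-SVP in the gas phase, in free energy (harmonic, 1 M), above the complex of the two partners. Counted from the complex of the two partners the barrier in electronic energy at B3LYP-D3(BJ)/def2-SVP in the gas phase is 5.2 kcal/mol higher than counted from the separated molecules. One caution: in a basis of this size each partner borrows the other's basis functions once the two are close, which lowers the complex and the transition state by a few kcal/mol against the separated molecules (basis-set superposition).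

Now to where the step leads. The path ends with a reaction energy of -25.0 kcal/mol at B3LYP-D3(BJ)/def2-SVP in the gas phase, in electronic energy, between the minima at the two ends of the path. The same two minima show a reaction energy of -29.4 kcal/mol at ωB97M-V/def2-TZVP//B3LYP-D3(BJ)/def2-SVP in the gas phase, in electronic energy, between the minima at the two ends of the path. The calculation also holds a reaction energy of -35.3 kcal/mol at ωB97M-V/def2-TZVP//B3LYP-D3(BJ)/def2-SVP in the gas phase, in electronic energy, between the separate, relaxed molecules of the two sides. The blind forecast of -37.0 kcal/mol for the reaction energy in electronic energy between the separate, relaxed molecules of the two sides at ωB97M-V/def2-TZVP//B3LYP-D3(BJ)/def2-SVP in the gas phase lies 1.7 kcal/mol under the calculated value and counts as a hit.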